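`FC(F)(F)[C:7]1=[CH:3][CH2:8]C[CH2:9]1`

H8-H9 has to form, while H8-C8 and C9-H9 have to break. Around them the ring reorganises: C8-C3 rises to a double bond, C7-C9 rises to a double bond, and C3-C7 drops to a single bond. The starting material `FC(F)(F)[C:7]1=[CH:3][CH2:8]C[CH2:9]1` is a five-membered ring with the trifluoromethyl group on C7. It ends as the ring `FC(F)(F)[C:7]1=[CH:9]C[CH:8]=[CH:3]1` with two double bonds, and the two departing hydrogens leave as `[H][H]`. The ring carbon between C8 and C9 keeps both of its hydrogens and simply comes along for the ride.

As drawn, from left to right, this step is a loss of dihydrogen from a five-membered ring (a 1,4-elimination across the ring).

When someone hands me a barrier for a step like this, I have a few questions. How high is the saddle point between these two ends? From which point on the reactant side is the climb counted? How far does the figure move if the same structures are taken to another level? And what happens once a continuum solvent is switched on?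

The ground rules come with the first figure: barriers are counted from the reactant at its lowest located minimum; unless something else is named they are given in electronic energy, in the gas phase, at ωB97M-V/def2-TZVP//B3LYP-D3(BJ)/def2-SVP. For this step the calculation finds a 65.7 kcal/mol barrier in electronic energy above the reactant at its lowest located minimum at ωB97M-V/def2-TZVP//B3LYP-D3(BJ)/def2-SVP in the gas phase.

Now the starting point. The path leading away from the saddle point has a reactant end of its own, and the minimum there is a second place to begin the count. That count comes to a 65.7 kcal/mol barrier in electronic energy above the minimum at the reactant end of the path at ωB97M-V/def2-TZVP//B3LYP-D3(BJ)/def2-SVP in the gas phase.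

Next comes the level, with the structures left alone and only the energy evaluation swapped. In the calculation, keeping the structures of the saddle point and of the minima on both sides as B3LYP-D3(BJ)/def2-SVP gave them, the barrier in electronic energy above the reactant at its lowest located minimum in the gas phase is 62.2 kcal/mol at B3LYP-D3(BJ)/def2-SVP, 65.1 kcal/mol at B3LYP-D3(BJ)/6-31G(d), 67.7 kcal/mol at ωB97X-D/def2-SVP and 65.7 kcal/mol at ωB97M-V/def2-TZVP.

Two of these gaps go in my notebook. Set against B3LYP-D3(BJ)/def2-SVP, B3LYP-D3(BJ)/6-31G(d)//B3LYP-D3(BJ)/def2-SVP raises the barrier, counted from the reactant at its lowest located minimum, by 2.9 kcal/mol, both in electronic energy in the gas phase. Also, set against B3LYP-D3(BJ)/def2-SVP, ωB97X-D/def2-SVP//B3LYP-D3(BJ)/def2-SVP raises the barrier, counted from the reactant at its lowest located minimum, by 5.5 kcal/mol, both in electronic energy in the gas phase.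

The solvent is the last thing I check, with two continuum models for each of two solvents. Going from the gas phase to a conductor-like polarizable continuum model of acetonitrile at B3LYP-D3(BJ)/def2-SVP, in electronic energy, moves the barrier, counted from the reactant at its lowest located minimum, by 0.6 kcal/mol, which counts as about the same, and going from the gas phase to the SMD (solvation model based on density) continuum model of acetonitrile at B3LYP-D3(BJ)/def2-SVP, in electronic energy, moves the barrier, counted from the reactant at its lowest located minimum, by 0.4 kcal/mol, which counts as about the same. Next, going from the gas phase to a conductor-like polarizable continuum model of toluene at B3LYP-D3(BJ)/def2-SVP, in electronic energy, moves the barrier, counted from the reactant at its lowest located minimum, by 0.3 kcal/mol, which counts as about the same, and going from the gas phase to the SMD (solvation model based on density) continuum model of toluene at B3LYP-D3(BJ)/def2-SVP, in electronic energy, moves the barrier, counted from the reactant at its lowest located minimum, by 0.1 kcal/mol, which counts as about the same.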